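What can be read off the drawings before any number is asked for? One partner is `[H]/N=C(\C)C#CN`, with labels `[H]/[N:8]=[C:2](\C)[C:9]#[C:1]N`. Its imine nitrogen N8 carries a hydrogen and is doubly bonded to C2, and C2 also bears a methyl group. C2 is joined to C9, C9 is triply bonded to C1, and C1 bears an amino group. The other partner is methane, `[CH4:7]`, with nothing on C7 but hydrogen. The product is `C[C:2]([NH2:8])=[C:9]=[C:1]([CH3:7])N`. To get there, C7-C1 forms, N8-H7 forms and C7-H7 breaks. In the drawings C2-N8 drops to a single bond, C9-C1 drops to a double bond and C2-C9 rises to a double bond, so C2, C9 and C1 end as a cumulated chain. At the transition state the reacting atoms form a ring of six atoms.

What would one expect from this alone? The forecaster reasoned that the bond of methane to hydrogen has nothing to support the character growing on C7, so that stretching it should be the main cost. It reasoned that H7 would have to travel toward N8 before C7 could bond to C1. The forecaster pictured the carbon-carbon bond closing in a second phase, so the path was expected to run in two stages over one transition state. The transition state should then be late, in the forecaster's view. The forecaster thought that methane would be a reluctant partner and that the barrier should be very high.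

Before a point on the path can be weighed, two conventions have to be known. On energies: barriers are counted from the complex of the two partners; unless something else is named they are given in electronic energy, in the gas phase, at B3LYP-D3(BJ)/def2-SVP. On bonds, by bond order is meant the Wiberg bond order in the IAO basis.

Where do the three changing bonds stand at the reactant end? In the calculation, at 3% of the stretch of the path in which the bonds change the electronic energy at B3LYP-D3(BJ)/def2-SVP in the gas phase is 21.7 kcal/mol above the complex of the two partners, with C7-C1 at 2.69 Å (bond order 0.01), N8-H7 at 1.80 Å (0.08), C7-H7 at 1.09 Å (0.88).

The next thing to know is where the top lies. The transition state comes at 41% of the stretch of the path in which the bonds change. What does that say about its character? The blind forecast that the transition state would be late does not hold: judged by how far the bond changes have come, the transition state is central.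

How high is the top? The computed path shows a 56.1 kcal/mol barrier in electronic energy above the complex of the two partners at B3LYP-D3(BJ)/def2-SVP in the gas phase. A second level on the same geometry gives a 62.5 kcal/mol barrier in electronic energy above the complex of the two partners at ωB97M-V/def2-TZVP//B3LYP-D3(BJ)/def2-SVP in the gas phase. Against the height, the blind forecast of 68.0 kcal/mol for the barrier in electronic energy above the complex of the two partners at B3LYP-D3(BJ)/def2-SVP in the gas phase lies 11.9 kcal/mol over the calculated value.

Now the sequence of the bonds, which needs a marker for each. For the bond that breaks, C7-H7 is half changed at 36% of the stretch of the path in which the bonds change. For the carbon-carbon bond, C7-C1 is half changed at 56% of that stretch. The blind forecast that C7-H7 would change before C7-C1 along the path holds: along the path C7-C1 lags behind C7-H7. The bond to nitrogen can be asked about in the same way: along the path C7-C1 lags behind N8-H7.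

Does such a sequence divide the path? As to its shape, the blind forecast that the path would run in two stages does not hold: the path runs in one stage.

What remains is to look at the same three bonds at the product end, and at the energy there. Here at 98% of the stretch of the path in which the bonds change the electronic energy at B3LYP-D3(BJ)/def2-SVP in the gas phase is 20.9 kcal/mol above the complex of the two partners, with C7-C1 at 1.79 Å (bond order 0.88), N8-H7 at 1.01 Å (0.89), C7-H7 at 2.12 Å (0.01).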